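`C[S@:8]([CH2:1][C:2](c1ccco1)=[CH2:6])=[O:3]`

Five atoms make up the ring in which the bonds change, S8, O3, C6, C2 and C1, in the reaction `C[S@:8]([CH2:1][C:2](c1ccco1)=[CH2:6])=[O:3]>>C[S:8][O:3][CH2:6][C:2](c1ccco1)=[CH2:1]`. The reactant is an open-chain sulfoxide. Its sulfur, S8, carries a methyl group, the oxygen O3 and the methylene carbon C1. C1 is joined to C2, and C2 is doubly bonded to the terminal methylene carbon C6. C2 also bears a furan ring, attached through the ring carbon next to the furan oxygen. C1 and C6 each carry two hydrogens and no other group.

In one step, the oxygen O3 bonds to the far end of the chain: C6-O3 forms and C1-S8 breaks. In the same step, C2-C1 rises to a double bond, C6-C2 drops to a single bond, and S8-O3 drops to a single bond. In the product, O3 links S8 to C6. The sulfur bears the methyl group and O3, C6 bears O3, and C1 is the new terminal methylene carbon.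

This reaction's class has a card (a summary in numbers, counted over reactions of one class), which rests on 32 reactions of our own computing; each is, as drawn, a [2,3]-sigmatropic rearrangement of an allylic sulfoxide or selenoxide (the Mislow-Evans type); these reactions all start from an allyl methyl sulfoxide with a group on the middle carbon or an (E) group on the far end carbon of the allyl part, or a sulfoxide with an unsubstituted allyl group and a carbon group other than methyl on sulfur; they have 11 to 15 non-hydrogen atoms in all. Energies are electronic energies at ωB97M-V/def2-TZVP//B3LYP-D3(BJ)/def2-SVP in the gas phase; a barrier counts from the minimum at the reactant end of the path. Half of the card's barriers lie under 24.4 kcal/mol, half over it; the middle eight tenths reach from 23.0 kcal/mol to 26.3 kcal/mol. How far the median of the others carries as an estimate, the members show: left out in turn and given it, they are missed by 1.3 kcal/mol on the mean; for 81% of them it lies within two kcal/mol. Estimated from the other members alone, this reaction's barrier is 24.3 kcal/mol. 25.6 kcal/mol is the barrier from this reaction's own calculation. This barrier lies inside the span in which eight of ten of the card's barriers lie. Estimate and calculation lie 1.3 kcal/mol apart, the estimate too low; on the mean the card errs by 1.3 kcal/mol, so this miss is about as large. At the saddle point, C6-O3 spans 2.03 Å to 2.13 Å over the card's middle eight tenths, is estimated at 2.06 Å and calculated at 2.04 Å; C1-S8 spans 2.44 Å to 2.61 Å over the card's middle eight tenths, is estimated at 2.48 Å and calculated at 2.44 Å.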